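The bonds to be made and broken can be read from `COC(=O)c1ccc(-c2cc[c:1]([N+:7]#[C-:2])cc2)cc1>>COC(=O)c1ccc(-c2cc[c:1]([C:2]#[N:7])cc2)cc1`: C1-C2 forms and C1-N7 breaks. The step drawn here, read from left to right, is a rearrangement of an isocyanide to a nitrile. On the left, the ring carbon C1 carries N7, which bears a formal positive charge, and N7 carries the terminal C2, which bears a formal negative charge. On the right, C2 stands on C1 and N7 is the terminal atom, bound to C2 alone. The other benzene ring and its ester group appear unchanged on both sides.

The saddle point and the minima on both sides were optimised at B3LYP-D3(BJ)/def2-SVP, and every other level met below is a single point on those geometries. Two things are open. How high is the barrier of this step at each level? And how far does the number differ when functional and basis set are exchanged? The level is B3LYP-D3(BJ)/def2-SVP in the gas phase and the energies are given in electronic energy, unless something else is named; a barrier is counted from the reactant at its lowest located minimum.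

The first single point keeps the functional of the geometry and exchanges the basis set. Set against B3LYP-D3(BJ)/def2-SVP, B3LYP-D3(BJ)/def2-TZVP//B3LYP-D3(BJ)/def2-SVP lowers the barrier, counted from the reactant at its lowest located minimum, by 2.8 kcal/mol, both in electronic energy in the gas phase. The next two exchange the functional as well, each on that same basis set. In the calculation, set against B3LYP-D3(BJ)/def2-SVP, PBE0-D3(BJ)/def2-TZVP//B3LYP-D3(BJ)/def2-SVP lowers the barrier, counted from the reactant at its lowest located minimum, by 4.2 kcal/mol, both in electronic energy in the gas phase. For the second of these, set against B3LYP-D3(BJ)/def2-SVP, ωB97M-V/def2-TZVP//B3LYP-D3(BJ)/def2-SVP lowers the barrier, counted from the reactant at its lowest located minimum, by 4.9 kcal/mol, both in electronic energy in the gas phase. The remaining functional comes in twice, once on the basis set of the geometry and once on the other. On its first appearance, set against B3LYP-D3(BJ)/def2-SVP, ωB97X-D/def2-SVP//B3LYP-D3(BJ)/def2-SVP moves the barrier, counted from the reactant at its lowest located minimum, by 0.1 kcal/mol, which counts as about the same, both in electronic energy in the gas phase. On its second, set against B3LYP-D3(BJ)/def2-SVP, ωB97X-D/def2-TZVP//B3LYP-D3(BJ)/def2-SVP lowers the barrier, counted from the reactant at its lowest located minimum, by 3.1 kcal/mol, both in electronic energy in the gas phase.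

With these shifts stated, how high does the saddle point itself stand above the reactant? Computed level by level, the barrier in electronic energy above the reactant at its lowest located minimum in the gas phase, always with the saddle point and the minima on both sides as optimised at B3LYP-D3(BJ)/def2-SVP, comes to 42.0 kcal/mol at B3LYP-D3(BJ)/def2-SVP, 39.3 kcal/mol at B3LYP-D3(BJ)/def2-TZVP, 37.8 kcal/mol at PBE0-D3(BJ)/def2-TZVP, 37.1 kcal/mol at ωB97M-V/def2-TZVP, 42.1 kcal/mol at ωB97X-D/def2-SVP and 38.9 kcal/mol at ωB97X-D/def2-TZVP.

How far apart, finally, do the two sides of the step lie? The calculation assigns the step a reaction energy of -19.3 kcal/mol in electronic energy between the separate, relaxed molecules of the two sides at B3LYP-D3(BJ)/def2-SVP in the gas phase. Next comes a reaction energy of -21.0 kcal/mol in electronic energy between the separate, relaxed molecules of the two sides at B3LYP-D3(BJ)/def2-TZVP//B3LYP-D3(BJ)/def2-SVP in the gas phase, then a reaction energy of -21.2 kcal/mol in electronic energy between the separate, relaxed molecules of the two sides at PBE0-D3(BJ)/def2-TZVP//B3LYP-D3(BJ)/def2-SVP in the gas phase. The step also carries a reaction energy of -19.8 kcal/mol in electronic energy between the separate, relaxed molecules of the two sides at ωB97M-V/def2-TZVP//B3LYP-D3(BJ)/def2-SVP in the gas phase. The series closes with a reaction energy of -18.9 kcal/mol in electronic energy between the separate, relaxed molecules of the two sides at ωB97X-D/def2-SVP//B3LYP-D3(BJ)/def2-SVP in the gas phase and a reaction energy of -20.5 kcal/mol in electronic energy between the separate, relaxed molecules of the two sides at ωB97X-D/def2-TZVP//B3LYP-D3(BJ)/def2-SVP in the gas phase.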